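`Clc1cccc([C:5]2=[CH:2][CH:9]=[CH:8][C@H:1]2[SiH3:4])c1`

The silyl group sits on C1, the one saturated carbon of the ring, and C1 also carries a hydrogen. Its two ring neighbours are C5 and C8. C5 carries the ring's other group, a chlorophenyl group with the chlorine meta to the bond that joins it to C5. C8 carries one hydrogen, and so do C2 and C9, the two remaining ring carbons. Written out with labels, the reactant is `Clc1cccc([C:5]2=[CH:2][CH:9]=[CH:8][C@H:1]2[SiH3:4])c1`. It is a five-membered carbon ring with two double bonds and one saturated carbon.

Now what happens at those atoms. Si4-C8 forms and Si4-C1 breaks, so the silyl group passes from C1 to C8, its ring neighbour on the side away from C5. The ring's bonds change with it: C1-C5 and C9-C2 each rise to a double bond, and C2-C5 and C8-C9, the double bonds of the reactant, each drop to a single bond.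

The product is `Clc1cccc([C:5]2=[CH:1][C@H:8]([SiH3:4])[CH:9]=[CH:2]2)c1`. Reactant and product hold the same atoms, and the ring keeps its five carbons and two double bonds. C8 is now the saturated carbon, carrying Si4 and its own hydrogen. C1 keeps its hydrogen and stands between C5 and C8. The chlorophenyl group stays on C5, with the chlorine where it was on that group. In the reactant the silyl group and the chlorophenyl group sit on adjacent ring carbons; in the product C1 lies between the two carbons that carry them.

This reaction's class has a card, which rests on 43 reactions of our own computing; each is, as drawn, a [1,5]-sigmatropic shift of a silyl group around a cyclopentadiene ring, and has a path that joins its two ends; all of them are computed here along the path that moves the silyl group from the saturated ring carbon to the neighbouring ring carbon on the side away from the ring's other group, and start from a 5-(dimethylsilyl)cyclopentadiene with a group at position 1, a 5-silylcyclopentadiene with a group at position 1 or a 5-(trimethylsilyl)cyclopentadiene with a group at position 1. The level is ωB97M-V/def2-TZVP//B3LYP-D3(BJ)/def2-SVP in the gas phase, the energies are electronic, and a barrier counts from the minimum at the reactant end of the path. The card's barriers have a median of 12.8 kcal/mol; eight of ten lie between 12.3 kcal/mol and 14.3 kcal/mol. As an estimate for a member left out, the median of the others has a mean absolute error of 0.7 kcal/mol; for 91% of the members it lies within two kcal/mol. Left out in its turn, this reaction is given 12.8 kcal/mol. Calculated, the barrier is 12.5 kcal/mol. That lies inside the span of the card's middle eight tenths. At 0.3 kcal/mol too high, the estimate's miss is smaller than the card's mean error of 0.7 kcal/mol. At the saddle point, for Si4-C8 the card's middle eight tenths run from 2.14 Å to 2.20 Å, the card's estimate is 2.15 Å, the calculated length 2.14 Å; for Si4-C1 the card's middle eight tenths run from 2.14 Å to 2.19 Å, the card's estimate is 2.16 Å, the calculated length 2.16 Å. The saddle point is central, judged by how far the bond changes have come.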